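Take the forecaster's seat for a moment. The forecaster could see the structures, the bonds that change, the level of theory and the medium, and it could see no number of the calculation. Here is the reaction as drawn: `CC(=O)[C:7]#[N+:5][S-:3].CC(C)(C)[C:6]#[CH:4]>>CC(=O)[c:7]1[n:5][s:3][cH:4][c:6]1C(C)(C)C`. As drawn, from left to right, this step is a 1,3-dipolar cycloaddition of a nitrile sulfide to an alkyne. Partner A is `CC(=O)[C:7]#[N+:5][S-:3]`, which bears S3, N5 and C7, and partner B is `[CH:4]#[C:6]C(C)(C)C`, which bears C4 and C6.

Read the labels with me. C7 bears the acetyl group and is triple-bonded to N5, and N5 is bonded to S3. C6 bears the tert-butyl group and is triple-bonded to C4, which holds the hydrogen. What has to happen? C7-C6 and S3-C4 form. The product as drawn holds a five-membered ring, with the acetyl group and the tert-butyl group on neighbouring ring carbons.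

What can you reason from that alone? The forecaster reasoned that the acetyl group on C7 would pull electron density out of partner A. It reasoned that the tert-butyl group on C6 would act as a weak donor toward that partner. The forecaster argued that long weak bonds to sulfur should keep the barrier down. It judged that the strong driving force toward the product should help as well. The forecaster inferred a figure for the barrier above the complex from these points.

And the two forming bonds? The forecaster reasoned that sulfur would be large and soft, so S3-C4 should remain the longer distance at the saddle point. It thought that the tert-butyl group on C6 would keep C7-C6 from getting short. The forecaster guessed a length for each bond. Where on the path should the saddle point lie? The forecaster expected an early transition state, since both distances should stay away from their product values and the reaction should be strongly exothermic.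

Now leave the forecast and open the calculation. Energies are given in electronic energy at ωB97M-V/def2-TZVP//B3LYP-D3(BJ)/def2-SVP in the gas phase, unless something else is named, and a barrier is counted from the complex of the two partners.

How high is the climb? One figure to hold in mind is a barrier of 7.7 kcal/mol in electronic energy above the separated molecules at B3LYP-D3(BJ)/def2-SVP in the gas phase. The main figure of the calculation is a barrier of 18.8 kcal/mol in electronic energy above the complex of the two partners at ωB97M-V/def2-TZVP//B3LYP-D3(BJ)/def2-SVP in the gas phase. The blind forecast of 13.0 kcal/mol for the barrier in electronic energy above the complex of the two partners at ωB97M-V/def2-TZVP//B3LYP-D3(BJ)/def2-SVP in the gas phase came out 5.8 kcal/mol too low.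

What does the whole step come to? The two ends of the path differ by a reaction energy in electronic energy between the minima at the two ends of the path at ωB97M-V/def2-TZVP//B3LYP-D3(BJ)/def2-SVP in the gas phase that comes to -83.3 kcal/mol.

Next, the energy spent on the partners at the saddle point. Partner A carries an electronic distortion energy of partner A of 13.9 kcal/mol at B3LYP-D3(BJ)/def2-SVP in the gas phase. Partner B carries an electronic distortion energy of partner B of 11.1 kcal/mol at B3LYP-D3(BJ)/def2-SVP in the gas phase. Against these stands an electronic interaction energy of -17.4 kcal/mol between the two distorted partners at the transition state at B3LYP-D3(BJ)/def2-SVP in the gas phase.

What kind of path is this? The path has a single stage. Its saddle point has a single imaginary frequency of 317i cm-1. Of the stretching of the two forming bonds in the imaginary mode, C7-C6 makes up 66%.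

Now the geometry, one bond at a time. The optimised structure has C7-C6 measuring 2.45 Å at the transition state, against C7-C6 measuring 1.46 Å at the product end of the path. The blind forecast of 2.25 Å for C7-C6 at the transition state came out 0.20 Å too short.

Turn to the sulfur end. There you find S3-C4 measuring 2.67 Å, against S3-C4 measuring 1.72 Å at the product end of the path. The blind forecast of 2.55 Å for S3-C4 at the transition state came out 0.12 Å too short, which counts as a hit.

Lengths are one measure, and you want a second. By bond order is meant the Wiberg bond order in the IAO basis, by charge the IAO charge, at B3LYP-D3(BJ)/def2-SVP. How far have the bonds come at the saddle point? The forming pair shows C7-C6 with a bond order of 0.23 at the transition state and S3-C4 with a bond order of 0.24. Beside them stand C7-N5 with a bond order of 2.10 and C6-C4 with a bond order of 2.61. C7-C6 has made 19% of its change in bond order, and S3-C4 has made 20% of its change in bond order. S3-C4 and C7-C6 are about equally far along at the transition state. On average the two forming bonds stand at 19% of their change in bond order at the transition state. The blind forecast that the transition state would be early holds: the transition state is early.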